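I read the drawing before anything else. The reactant is `[H]/[N:8]=[C:5](\C)[C:1](=O)[O:7]N`. C5 is an imine carbon: it is double-bonded to N8, it carries a methyl group, and it is bonded to C1. N8 bears one hydrogen. C1 is a carbonyl carbon, and its single-bonded oxygen is O7, which carries an amino group. The product is `C[C:5]1([O:7]N)[NH:8][C:1]1=O`. There C1, C5 and N8 make a ring of three atoms, C1 keeps its carbonyl oxygen, and O7 with its amino group now stands on C5 beside the methyl group.

Now I list the changes. C1-N8 forms. C5-O7 forms. C1-O7 breaks. C5-N8 drops to a single bond. The reacting atoms are C1, O7, C5 and N8, so the transition state holds a ring of four atoms. I commit to that picture and turn to what one would guess from it.

The forecaster reasoned that a neutral imine nitrogen is a weak nucleophile toward this carbonyl carbon. It reasoned that N8 would have to reach C1 through a sharply bent arrangement while O7 would have to bridge C1 and C5. The forecaster argued that the gas phase would support no charge separation, and that the aminoxy oxygen would be a poor leaving group. The forecaster thought the product would give little in return. From all this it expected a demanding barrier. For the geometry, the forecaster reasoned that the attack of N8 would push O7 out of C1, so it expected C1-O7 to be stretched at the saddle point. It expected C5-O7 to stand at the same distance, since that contact would come from a much longer nonbonded separation. The forecaster argued that bond order would fade steeply on stretching, so the breaking bond should have come further than the forming one.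

What are the distances at the saddle point? The calculation gives 1.85 Å for C1-N8 and 1.85 Å for C5-O7 and 2.13 Å for C1-O7 at the transition state. On the forming bond to oxygen: the forecast of 1.90 Å for C5-O7 came out 0.05 Å too long, which counts as a hit. On the breaking bond: the forecast of 1.90 Å for C1-O7 came out 0.23 Å too short.

Distances alone do not tell me how far each bond has come. I need bond orders, and I note what they mean here: the charges are IAO charges and the bond orders are of Wiberg's kind, in the IAO basis, at B3LYP-D3(BJ)/def2-SVP on the data set's geometries. On the breaking bond the calculation says that C1-O7 has made 86% of its change in bond order at the transition state. For the two forming bonds, C1-N8 has made 37% of its change in bond order, and C5-O7 has made 44% of its change in bond order. On which oxygen bond is further along: the blind forecast that C1-O7 would be further along than C5-O7 at the transition state holds: at the transition state, C1-O7 is further along than C5-O7. The same question against the new bond to nitrogen: at the transition state, C1-O7 is further along than C1-N8. What is left of the imine bond? The calculation finds C5-N8 with a bond order of 1.32 at the transition state. Where does the saddle point stand overall? On average, the three forming and breaking bonds have made 56% of their change in bond order on average, and the saddle point is central.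

Where does the charge sit in this ring of four? The calculation puts 0.52 e on C1 at the transition state and -0.41 e on O7.

Now the energies. A convention comes with them: unless something else is named, an energy here is an electronic energy at B3LYP-D3/TZVP in the gas phase, and a barrier is counted from the reactant as the data set optimised it on its own. The energies are the RGD1 data set's own, at B3LYP-D3/TZVP; the set assigned the saddle point to this reaction with a trained classifier and reports no path followed from it at a DFT level; bond orders and charges are ours, at B3LYP-D3(BJ)/def2-SVP on the data set's geometries. How high is the climb? The calculation gives a 77.0 kcal/mol barrier in electronic energy at B3LYP-D3/TZVP in the gas phase (above the reactant as the data set optimised it on its own). On the height of the barrier: the blind forecast of 60.0 kcal/mol for the barrier in electronic energy at B3LYP-D3/TZVP in the gas phase (above the reactant as the data set optimised it on its own) came out 17.0 kcal/mol too low. How do the two sides compare? The calculation gives a reaction energy of 34.8 kcal/mol in electronic energy at B3LYP-D3/TZVP in the gas phase (between the molecules of the two sides, each as the data set optimised it on its own). For the way back the calculation gives a reverse barrier of 42.3 kcal/mol in electronic energy at B3LYP-D3/TZVP in the gas phase (above the product as the data set optimised it on its own).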